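What can be read off the drawings before any energy is known? In `[H]/N=[C:1](/C)[C:7](=C)[CH:2]=[O:5]>>[H]/N=[C:1](/C)[O:5][CH:2]=[C:7]=C` the imine carbon C1 leaves the alkene carbon C7 and ends up on the carbonyl oxygen O5. C1-C7 breaks, C1-O5 forms, and the reacting atoms C1, C7, C2 and O5 form a ring of four atoms at the transition state. C2-O5 drops to a single bond and C7-C2 rises to a double bond. C1 carries a methyl group and the imine nitrogen in both reactions. The one change sits on C2, an atom of the ring that is bonded to O5 and to C7. In `[H]/N=[C:1](/C)[C:7](=C)[CH:2]=[O:5]` C2 carries a hydrogen, in `[H]/N=C(/C)C(=C)C(=O)O` a hydroxy group.

What would one make of that change from the drawings alone? The forecaster reasoned that O5 attacks C1 as a nucleophile while C2 takes on positive charge. It thought that the lone pair of the hydroxy group would make O5 a stronger nucleophile and would stabilise the charge at C2. The forecaster reasoned that the same donation also stabilises the acid reactant, and it expected this to cancel part of the gain. The forecaster expected the hydroxy member to have the lower barrier, by a moderate margin.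

An energy is needed now, and with it a convention: barriers are counted from the minimum at the reactant end of the path; unless something else is named they are given in electronic energy, in the gas phase, at ωB97M-V/def2-TZVP//B3LYP-D3(BJ)/def2-SVP. On the order of the two barriers, the blind forecast that the hydroxy member would have the lower barrier does not hold: the barrier in electronic energy above the minimum at the reactant end of the path at ωB97M-V/def2-TZVP//B3LYP-D3(BJ)/def2-SVP in the gas phase for the hydrogen member, 74.8 kcal/mol, is lower than that for the hydroxy member, 79.3 kcal/mol. As to the size of the gap, the blind forecast of 3.0 kcal/mol for the gap by which the hydroxy member would lie below the other, both barriers taken in electronic energy above the minimum at the reactant end of the path at ωB97M-V/def2-TZVP//B3LYP-D3(BJ)/def2-SVP in the gas phase, came out 7.5 kcal/mol too large. Taken from one member to the other, the barrier in electronic energy above the minimum at the reactant end of the path at ωB97M-V/def2-TZVP//B3LYP-D3(BJ)/def2-SVP in the gas phase of the hydroxy member lies 4.5 kcal/mol above that of the hydrogen member.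

Where does each step end? In the calculation, the reaction energy in electronic energy between the minima at the two ends of the path at ωB97M-V/def2-TZVP//B3LYP-D3(BJ)/def2-SVP in the gas phase for the hydrogen member, 26.0 kcal/mol, is lower than that for the hydroxy member, 45.1 kcal/mol.

What has to be known about the two transition states? A word on how bonds are counted comes in here: bond orders are Wiberg bond orders in the IAO basis, at B3LYP-D3(BJ)/def2-SVP. By that count, the two members are about the same in the mean share of their change in bond order that the two forming and breaking bonds have made and the synchronicity, all at the transition state, and the transition state is central in both members. The group stands on C2, next to O5. The bond to ask about is then C1-O5: C1-O5 at the transition state of the hydrogen member, 1.79 Å, is longer than that bond at the transition state of the hydroxy member, 1.73 Å. For the bond that breaks, the optimised structures show that C1-C7 at the transition state of the hydrogen member, 2.06 Å, is shorter than C7-C1 at the transition state of the hydroxy member, 2.10 Å.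

Which C1-O5 distance goes with which barrier in this pair? In this pair the lower barrier in electronic energy above the minimum at the reactant end of the path at ωB97M-V/def2-TZVP//B3LYP-D3(BJ)/def2-SVP in the gas phase goes with the longer C1-O5 distance at the transition state.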